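As drawn in `C[C:8](/[CH:9]=[N:3]\N)=[C:4](\C)N>>C[C@@:8]12[N:3](N)[C@@H:9]1[C@:4]2(C)N`, C4 carries a methyl group and an amino group, C8 a methyl group, C9 one hydrogen, and N3 an amino group. The class of this step gathers steps that start from one molecule, drawn from a public data set and recomputed at one level, in each of which, as here, a carbon-carbon bond forms, a carbon-nitrogen bond forms, a carbon-carbon double bond becomes a single bond and a carbon-nitrogen double bond becomes a single bond. Of a structure only the changing bonds, and which of them have an atom in common, decide on membership; 9 non-hydrogen atoms is the largest member's size. The reactant is an open-chain hydrazone: a carbon-carbon double bond, C4-C8, stands next to a carbon-nitrogen double bond, C9-N3, and a single bond joins C8 to C9. The amino group on N3 places a nitrogen-nitrogen bond at one end of the chain. Two bonds form in the step. C4-C9 forms between the carbon bearing the methyl and amino groups and the carbon bearing the hydrogen, and C8-N3 forms between the other methyl-bearing carbon and the imine nitrogen. C4-C8 drops to a single bond, and C9-N3 drops to a single bond. At the saddle point the reacting atoms C4, C8, C9 and N3 form a ring of four atoms. The product is bicyclic: two three-membered rings, one of C4, C8 and C9 and one of C8, C9 and N3, share C8 and C9. C4 now bears its methyl and amino groups beside bonds to C8 and C9; C8 bears its methyl group and bonds to C4, C9 and N3; C9 bears its hydrogen and bonds to C4, C8 and N3; N3 bears its amino group and bonds to C8 and C9. B3LYP-D3(BJ)/def2-SVP, gas phase, for energies, geometries and harmonic frequencies alike; in this class one molecule passes through the saddle point, and both barriers count from the minimum at the reactant end of the path. To the electronic barrier is added the change in zero-point energy, the energy that a molecule's vibrations keep even at absolute zero. With zero-point energy the barrier of this step reads 88.1 kcal/mol, in electronic energy 90.5 kcal/mol: they differ by the correction, -2.4 kcal/mol. 77 of this class's steps give a median correction of -1.9 kcal/mol; their middle four fifths span -2.8 kcal/mol to -0.5 kcal/mol; the step told here lies inside that range. For a further step of the class: its electronic barrier less 1.9 kcal/mol, margin 1.4 kcal/mol: enough in at least four of five counted steps. Applied here the rule yields 88.6 kcal/mol, the calculation 88.1 kcal/mol; that leaves 0.5 kcal/mol, which is inside the margin.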